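First the drawing: `Clc1c[n:6][c:3]([N:1]=[N+:8]=[N-:4])cn1>>Clc1c[n:6]2[n:4][n:8][n:1][c:3]2cn1`. As drawn, from left to right, this step is an azide-tetrazole ring closure.

The forecaster thought at once of N6 as the nucleophilic partner. Its lone pair would have to reach N4, the electrophilic end of the azide group.

I stay with the structures for a moment. C3 carries the azide group through N1. N8 stands in the middle of that group, and N4 is its end. N6 is the ring neighbour of C3. The chlorine stands on the ring carbon across from C3. One bond forms, N6-N4, so a ring closes. The product has a five-membered ring fused to the six-membered one.

I take the barrier next, still in the forecaster's terms. The forecaster reasoned that a ring with two nitrogens would be electron-poor. It argued that the chlorine would withdraw further by induction, so N6 should be a weaker donor than a plain pyridine nitrogen. That should raise the barrier somewhat. The forecaster expected a stabilised fused product, and it reasoned that the closure would not be strongly uphill. The forecaster inferred one firm figure for the barrier from these two arguments.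

Then the geometry. The forecaster pictured the azide group already strongly bent at the transition state. It expected N6 to be partly rehybridized there. It reasoned that the forming N6-N4 bond should be well short of a van der Waals contact, but still longer than the final single bond. The forecaster settled on one distance from that picture.

Last comes the position of the saddle point. The forecaster assumed that the bending would be largely done while the bond was still long. It judged that the energy profile would be fairly symmetric between reactant and product, so the transition state should be central.

Now the calculation, one item at a time. What follows is enthalpy at ωB97M-V/def2-TZVP on geometries from B3LYP-D3(BJ)/def2-SVP in the gas phase wherever nothing else is named, with each barrier counted from the reactant at its lowest located minimum.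

Two continuum media come up before the climb itself. Going from the gas phase to the SMD (solvation model based on density) continuum model of acetonitrile at B3LYP-D3(BJ)/def2-SVP, in electronic energy, lowers the barrier, counted from the reactant at its lowest located minimum, by 2.2 kcal/mol. Going from the gas phase to the SMD (solvation model based on density) continuum model of toluene at B3LYP-D3(BJ)/def2-SVP, in electronic energy, lowers the barrier, counted from the reactant at its lowest located minimum, by 1.4 kcal/mol.

Now the climb itself, method by method. On the geometries optimised at B3LYP-D3(BJ)/def2-SVP, the saddle point's and those of the minima on both sides, the barrier in enthalpy above the reactant at its lowest located minimum in the gas phase comes to 22.0 kcal/mol at B3LYP-D3(BJ)/def2-SVP, 18.9 kcal/mol at B3LYP-D3(BJ)/6-31G(d), 21.6 kcal/mol at B3LYP-D3(BJ)/def2-TZVP, 22.0 kcal/mol at PBE0-D3(BJ)/def2-SVP and 21.0 kcal/mol at ωB97M-V/def2-TZVP. The blind forecast of 24.0 kcal/mol for the barrier in enthalpy above the reactant at its lowest located minimum at ωB97M-V/def2-TZVP//B3LYP-D3(BJ)/def2-SVP in the gas phase lies 3.0 kcal/mol over the calculated value.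

I turn to the two ends of the step, where the calculation has a reaction energy in enthalpy between the separate, relaxed molecules of the two sides at ωB97M-V/def2-TZVP//B3LYP-D3(BJ)/def2-SVP in the gas phase that comes to -0.3 kcal/mol.

The new bond is my next stop, and the optimised product end has an N6-N4 distance of 1.34 Å at the product end of the path. The saddle point has an N6-N4 distance of 1.92 Å at the transition state. The forecast of 1.92 Å for N6-N4 is exactly the calculated value and counts as a hit.

Now the electrons. Bond orders are Wiberg bond orders in the IAO basis and charges are IAO charges, at B3LYP-D3(BJ)/def2-SVP. N6 carries a charge of -0.28 e on N6 at the reactant end of the path and a charge of -0.14 e on N6 at the transition state. N4 carries a charge of -0.11 e on N4 at the reactant end of the path and a charge of -0.06 e on N4 at the transition state.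

What about the shape of the path? The path has a single stage.

How far have the bonds come? The saddle point shows an N6-N4 bond order of 0.50 at the transition state, a C3-N1 bond order of 1.22 and an N8-N4 bond order of 2.06. N6-N4 has made 40% of its change in bond order. The blind forecast that the transition state would be central holds: the saddle point is central.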